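Put the step on the board and take the forecaster's first thought along with it: `O=C(N1N=C(c2ccc(F)cc2)C[C@@H]1c1cc([c:2]([O-:3])c(c1)N)OC)C.[CH2:7]([Br:8])C=C>>c1cc(ccc1C1C[C@H](c2cc([c:2](c(OC)c2)[O:3][CH2:7]C=C)N)N(N=1)C(C)=O)F.[Br-:8]`. The forecaster pictured a single backside displacement, with O3 attacking C7 and bromide leaving. In kind, the step is a substitution of halide by an aryloxide. What can you read off the drawing? O3 carries the negative charge on ring carbon C2, which has a methoxy group on one side and an amino group on the other. In the allyl bromide, C7 holds Br8 and stands next to the vinyl group. O3-C7 forms and C7-Br8 breaks.

How high should the barrier be? The forecaster reasoned that the phenoxide oxygen would be delocalised and fairly soft. It expected that oxygen to be much less reactive than an alkoxide. The forecaster thought the two ring neighbours, methoxy and amino, would raise its nucleophilicity somewhat. On the other partner, the vinyl group was expected to lower the barrier relative to a simple alkyl bromide. Bromide should also be a good leaving group. The forecaster argued that charge would have to move from the delocalised oxygen onto a compact bromide.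

And the shape of the transition state? The forecaster reasoned that a moderately exothermic step should have a transition state somewhat early to central. It expected C7-Br8 to be stretched and O3-C7 to remain long there. The forecaster inferred one figure for the barrier and one length for each of the two bonds.

Turn now to the calculation. A neural network potential named OrbMol v2 gave geometries and energies. The measure is gas-phase free energy (low modes after Grimme, 298 K, 1 atm), from the complex of the two partners, except where stated. What is the barrier, then? The calculated step has a 10.4 kcal/mol barrier; the blind guess of 12.0 kcal/mol for the barrier came out 1.6 kcal/mol too high. One initial conformer underlies the barrier.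

What do the bonds look like at the saddle point? GFN2-xTB provided both the charges and the Wiberg bond orders. The computed structure shows C7-Br8 with a bond order of 0.48 in the transition state, O3-C7 with a bond order of 0.25 and C2-O3 with a bond order of 1.31.

Now you can ask for the distances. For the bond that breaks, the computation yields a C7-Br8 length of 1.98 Å at the path's reactant end and C7-Br8 at 2.42 Å in the transition structure. Concerning this bond, the forecast of 2.35 Å for C7-Br8 proved 0.07 Å too short. The bond that forms shows O3-C7 at 1.44 Å at the path's end and O3-C7 at 2.12 Å in the transition state. The forecast of 2.05 Å for O3-C7 lay 0.07 Å too short. The potential mimics ωB97M-V with def2-TZVPD.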